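What is the barrier of the step below, given that one saddle point can be quoted as several numbers, all correct?

On the left of `CCC(=O)/[C:8](C)=[S+:1]/[O-:6].c1coc([C:5]#[CH:2])n1>>CCC(=O)[C@:8]1(C)[S:1][O:6][C:5](c2ncco2)=[CH:2]1`, C8 carries a methyl group and a propanoyl group and stands double-bonded to S1, and S1, with a formal positive charge, bears O6 with a formal negative charge. In the other partner, C5 carries a heterocycle with oxygen and nitrogen in its ring, C2 carries one hydrogen, and the two carbons share a triple bond. The product shows two new bonds, C8-C2 and O6-C5, which close a ring of the five atoms C8, S1, O6, C5 and C2. In the same step C8-S1 drops to a single bond and C2-C5 drops to a double bond.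

As drawn, from left to right, this step is a 1,3-dipolar cycloaddition of a sulfine (a thiocarbonyl oxide) to an alkyne. This sulfine has two forms, and this step starts from the one with the larger group on carbon across from the oxygen; its barrier and reaction energy count from that form alone.

Three questions remain open. From where is the barrier counted, how far does its value move with the level of theory, and where does the step lead?

A number needs a convention: unless something else is named, barriers are counted from the separated molecules and given in electronic energy, in the gas phase, at ωB97M-V/def2-TZVP//B3LYP-D3(BJ)/def2-SVP. On that count the calculation arrives at a 23.8 kcal/mol barrier in electronic energy above the separated molecules at ωB97M-V/def2-TZVP//B3LYP-D3(BJ)/def2-SVP in the gas phase.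

The separated molecules are one starting point, and the complex that the two partners form is another. From that complex the step has a 31.2 kcal/mol barrier in electronic energy above the complex of the two partners at ωB97M-V/def2-TZVP//B3LYP-D3(BJ)/def2-SVP in the gas phase. How far apart do the two zeros lie for the geometry's own level? Counted from the complex of the two partners the barrier in electronic energy at B3LYP-D3(BJ)/def2-SVP in the gas phase is 11.0 kcal/mol higher than counted from the separated molecules. The depth of the complex is no sharp number here: in a double-zeta basis close partners borrow each other's basis functions, and that lowers both the complex and the transition state by a few kcal/mol against the separated molecules.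

Now the level of theory, with every structure left as it stands. With the saddle point and the minima on both sides kept as optimised at B3LYP-D3(BJ)/def2-SVP, the barrier in electronic energy above the separated molecules in the gas phase comes to 13.3 kcal/mol at B3LYP-D3(BJ)/def2-SVP, 12.5 kcal/mol at B3LYP-D3(BJ)/6-31G(d), 18.8 kcal/mol at M06-2X/6-311+G(d,p), 17.2 kcal/mol at M06-2X/6-31G(d) and 23.8 kcal/mol at ωB97M-V/def2-TZVP.

Each shift can also be read on its own. Taking the pairs in turn, from B3LYP-D3(BJ)/def2-SVP to B3LYP-D3(BJ)/6-31G(d)//B3LYP-D3(BJ)/def2-SVP the barrier, counted from the separated molecules, moves by 0.8 kcal/mol: the two values count as about the same; both barriers are in electronic energy in the gas phase. Next, from B3LYP-D3(BJ)/def2-SVP to M06-2X/6-31G(d)//B3LYP-D3(BJ)/def2-SVP the barrier, counted from the separated molecules, rises by 3.9 kcal/mol; both barriers are in electronic energy in the gas phase. Likewise, from B3LYP-D3(BJ)/def2-SVP to M06-2X/6-311+G(d,p)//B3LYP-D3(BJ)/def2-SVP the barrier, counted from the separated molecules, rises by 5.5 kcal/mol; both barriers are in electronic energy in the gas phase.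

What remains is the end of the path, the closed ring. The step has a reaction energy that comes to -44.2 kcal/mol in electronic energy between the minima at the two ends of the path at ωB97M-V/def2-TZVP//B3LYP-D3(BJ)/def2-SVP in the gas phase. It also has a reaction energy that comes to -49.8 kcal/mol in electronic energy between the minima at the two ends of the path at B3LYP-D3(BJ)/def2-SVP in the gas phase.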